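The ring of reacting atoms at the transition state of `F[C:6](=[CH2:4])[CH:2]=[O:9].C1C[CH:3]=[CH:8]1>>F[C:6]1=[CH:2][O:9][C@@H:3]2CC[C@@H:8]2[CH2:4]1` has six members, C4, C6, C2, O9, C3 and C8, and the transition state is endo. Start with the aldehyde partner, `[CH2:4]=[C:6](F)[CH:2]=[O:9]`. In it, C6 carries the fluorine, a double bond to the methylene end C4 and a single bond to the aldehyde carbon C2, and C2 carries a double bond to O9. The four-atom chain C4, C6, C2, O9 thus has a carbon at one end and an oxygen at the other. The second partner, `[CH:3]1=[CH:8]CC1`, is cyclobutene: C3 and C8 are joined by the one double bond of its four-membered ring, and the two remaining ring atoms are methylene carbons. As drawn, cyclobutene is symmetric, so C3 and C8 are equivalent in the free molecule. What has to happen can be read from the product, `F[C:6]1=[CH:2][O:9][C@@H:3]2CC[C@@H:8]2[CH2:4]1`. C4-C8 forms, joining the methylene end to one alkene carbon. O9-C3 forms, joining the oxygen to the other. The chain thereby closes onto the alkene, and C8-C3 drops to a single bond, the edge shared by a new six-membered ring and the four-membered ring. Inside the chain, the double bonds shift by one position: C4-C6 drops to a single bond, C6-C2 rises to a double bond, and C2-O9 drops to a single bond. The three double bonds of the partners thus give way to one, between C6 and C2. The product is a cyclic enol ether: O9 has single bonds to C2 and C3, C2 keeps its hydrogen, C6 keeps the fluorine, and C4 is a ring methylene group between C6 and C8. C3 and C8 each carry one hydrogen and are drawn as stereocentres. The two methylene carbons of cyclobutene take no part in the change of bonds.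

Each number in a solvent rests on single points at the gas-phase geometries, in electronic energy at B3LYP-D3(BJ)/def2-SVP, and is set against the gas phase; the barrier is counted from the complex of the two partners; up to 0.5 kcal/mol counts as about the same. The calculation gives this cycloaddition a barrier of 18.7 kcal/mol in the gas phase. For acetonitrile, the conductor-like model lowers the barrier by 0.3 kcal/mol; SMD leaves it unchanged to the tenth of a kcal/mol: both count as about the same as in the gas phase. For toluene, the conductor-like model lowers the barrier by 0.1 kcal/mol; SMD raises it by 0.1 kcal/mol: both count as about the same as in the gas phase. Between the two solvents in the conductor-like model the barrier differs by 0.2 kcal/mol, which counts as about the same. The charges are IAO charges. The labelled atoms are C4, C6, C2 and O9 of the aldehyde partner and C3 and C8 of cyclobutene; at them C4-C8 and O9-C3 form, C6-C2 rises to a double bond, and C4-C6, C2-O9 and C8-C3 each drop to a single bond. The labelled atoms bear 0.21 e less charge, whatever its sign, at the transition state than at the reactant end of the path. Take 100 steps computed alike whose labelled atoms bear over 0.10 e less charge, signs aside, at the transition state: acetonitrile in the conductor-like model lowers the barrier in 31 of them, leaves it about the same in 36 and raises it in 33; this step is among the 36 with about the same barrier; in SMD acetonitrile leaves this step's barrier about the same.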